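Take the structures first, and read them with me. In the alkyne `CC(C)(c1ccccc1F)[C:3]#[CH:5]`, C5 is the terminal carbon and carries one hydrogen. Its neighbour C3 is joined to a quaternary carbon, and that carbon holds two methyl groups and a benzene ring with a fluorine on the ring position next to the attachment point. In the sulfenic acid `C[S:6][OH:4]`, S6 carries a methyl group and O4, and O4 carries H4.

Now put the two sides next to each other: `CC(C)(c1ccccc1F)[C:3]#[CH:5].C[S:6][OH:4]>>CC(C)(c1ccccc1F)[C:3](=[CH2:5])[S@@:6](C)=[O:4]`. The step drawn here, read from left to right, is a syn addition of a sulfenic acid to an alkyne over five centres, giving the vinyl sulfoxide.

Count what that drawing asks for. C5-H4 forms, C3-S6 forms and O4-H4 breaks, so you have two new bonds and one lost. H4 moves from O4 to C5, and S6 ends up on C3, the carbon next to the quaternary centre. C5-C3 is drawn triple on the left and double on the right, and S6-O4 goes from single to double. Three things are open for you now: how high the crest is, where it lies on the path, and how the bonds keep time with one another.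

Two conventions come in here. The level is B3LYP-D3(BJ)/def2-SVP in the gas phase, the energies are given in electronic energy and a barrier is counted from the complex of the two partners, unless something else is named. And charges are IAO charges and bond orders are Wiberg bond orders in the IAO basis.

Now walk along the path, and keep your eye on H4 and on the atoms C3 and S6. At 50% of the stretch of the path in which the bonds change, the electronic energy at B3LYP-D3(BJ)/def2-SVP in the gas phase is 16.4 kcal/mol above the complex of the two partners, with C5-H4 at 1.51 Å (bond order 0.31), C3-S6 at 2.40 Å (0.35), O4-H4 at 1.11 Å (0.57).

How high is the crest, then? The calculation gives a 16.5 kcal/mol barrier at B3LYP-D3(BJ)/def2-SVP in the gas phase, in electronic energy, above the complex of the two partners. Beside it stands a 19.2 kcal/mol barrier at ωB97M-V/def2-TZVP//B3LYP-D3(BJ)/def2-SVP in the gas phase, in electronic energy, above the complex of the two partners.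

Where on the path does the transition state lie? The transition state lies at 52% of the stretch of the path in which the bonds change. How far have the three bonds come there? The three forming and breaking bonds have made 40% of their change in bond order at the transition state, on average: by that measure (under 40% early, over 60% late) it is central; where it lies on the way, in per cent of the stretch, is another measure.

Look now at the two bonds to H4. Do O4-H4 and C5-H4 change one after the other, or as a pair? Along the path O4-H4 and C5-H4 change together, and O4-H4 and C5-H4 are about equally far along at the transition state. And where does each new bond pass its midpoint? C3-S6 is half changed at 54% of the stretch of the path in which the bonds change, and C5-H4 is half changed at 55% of that stretch. The path runs in one stage.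

Go on now to the other side of the crest, and look at C5-H4 and C3-S6 again. At 97% of the stretch of the path in which the bonds change, the electronic energy at B3LYP-D3(BJ)/def2-SVP in the gas phase is 8.4 kcal/mol below the complex of the two partners, with C5-H4 at 1.10 Å (bond order 0.89), C3-S6 at 2.03 Å (0.75), O4-H4 at 1.98 Å (0.05). Mind you, at 97% of that stretch the path is not yet at its end: the energy there lies 6.7 kcal/mol above the minimum at the product end of the path. The step as a whole has a reaction energy of -15.1 kcal/mol at B3LYP-D3(BJ)/def2-SVP in the gas phase, in electronic energy, between the minima at the two ends of the path.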